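Look at the ring before anything else, and you will see what the step has to work with. `COC(OC)[C@H:4]1[CH2:8][C:6](C(F)(F)F)=[N:1]1` is a four-membered ring of N1, C4, C8 and C6. C4 carries one hydrogen and a carbon with two methoxy groups on it. C6 carries the trifluoromethyl group and is drawn double to N1. C8 is a methylene that links C4 and C6.

Now take the whole step: `COC(OC)[C@H:4]1[CH2:8][C:6](C(F)(F)F)=[N:1]1>>COC(OC)/[CH:4]=[N:1]\[C:6](C(F)(F)F)=[CH2:8]`. What has to change? Compare the two sides with care. C8-C4 breaks. C8-C6 rises to a double bond. N1-C4 rises to a double bond. C6-N1 drops to a single bond. So the four-membered ring is gone and an open chain remains, with a methylene end at C8 and the trifluoromethyl group still on C6.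

The step drawn here, read from left to right, is a four-electron ring opening of a 1-azetine.

What do you want to know about it? How high is the saddle point of this step? From which point do you count that height? And how far does the number move when the same geometries go to other methods?

Let us fix our terms for the moment. Energies are given in electronic energy at ωB97M-V/def2-TZVP//B3LYP-D3(BJ)/def2-SVP in the gas phase and a barrier is counted from the reactant at its lowest located minimum, unless something else is named.

How high, then? Opening the ring costs a 39.1 kcal/mol barrier above the reactant at its lowest located minimum, in electronic energy at ωB97M-V/def2-TZVP//B3LYP-D3(BJ)/def2-SVP in the gas phase.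

Where else can the count start? You have a second possible start here, the end of the path itself on the reactant side. Take that one as your zero, and the climb comes out as a 39.1 kcal/mol barrier above the minimum at the reactant end of the path, in electronic energy at ωB97M-V/def2-TZVP//B3LYP-D3(BJ)/def2-SVP in the gas phase.

Now keep the structures in place and change the method. On the geometries optimised at B3LYP-D3(BJ)/def2-SVP, the saddle point's and those of the minima on both sides, the barrier in electronic energy above the reactant at its lowest located minimum in the gas phase comes to 35.5 kcal/mol at B3LYP-D3(BJ)/def2-SVP, 37.2 kcal/mol at B3LYP/6-31G(d), 35.6 kcal/mol at B3LYP-D3(BJ)/def2-TZVP, 41.2 kcal/mol at ωB97X-D/def2-SVP and 39.1 kcal/mol at ωB97M-V/def2-TZVP.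

What does each comparison with the geometry's own method say? Take them one at a time. In the first comparison, set against B3LYP-D3(BJ)/def2-SVP, B3LYP/6-31G(d)//B3LYP-D3(BJ)/def2-SVP raises the barrier, counted from the reactant at its lowest located minimum, by 1.7 kcal/mol; both barriers are in electronic energy in the gas phase. In the second, set against B3LYP-D3(BJ)/def2-SVP, B3LYP-D3(BJ)/def2-TZVP//B3LYP-D3(BJ)/def2-SVP moves the barrier, counted from the reactant at its lowest located minimum, by 0.1 kcal/mol: the two values count as about the same; both barriers are in electronic energy in the gas phase. In the third, set against B3LYP-D3(BJ)/def2-SVP, ωB97X-D/def2-SVP//B3LYP-D3(BJ)/def2-SVP raises the barrier, counted from the reactant at its lowest located minimum, by 5.7 kcal/mol; both barriers are in electronic energy in the gas phase.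

Where does the step lead? Look at the open chain once more. The ring opening shows a -2.4 kcal/mol reaction energy between the minima at the two ends of the path, in electronic energy at B3LYP-D3(BJ)/def2-SVP in the gas phase. The step has a 3.2 kcal/mol reaction energy between the minima at the two ends of the path, in electronic energy at ωB97M-V/def2-TZVP//B3LYP-D3(BJ)/def2-SVP in the gas phase.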